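Which bonds change in the step `N#Cc1ccc(/[N:1]=[CH:6]/[O:8][c:9]2ccccc2)cc1>>N#Cc1ccc([N:1]([CH:6]=[O:8])[c:9]2ccccc2)cc1`, and what is its barrier? As drawn, N1 carries a benzene ring with a cyano group para to N1. C6 is the carbon between N1 and O8, and it carries one hydrogen. O8 carries an unsubstituted phenyl ring, joined to it through C9. As drawn, from left to right, this step is a Chapman rearrangement.

The reactant `N#Cc1ccc(/[N:1]=[CH:6]/[O:8][c:9]2ccccc2)cc1` is neutral, with no formal charge on any atom. Its two benzene rings are linked by a chain of three atoms, N1, C6 and O8, with a double bond between N1 and C6 and a single bond between C6 and O8. N1 and O8 are both neighbours of C6, and C6 stays bonded to each of them in the product. The phenyl ring changes its place within this chain: C9-O8 breaks, and C9-N1 forms. O8-C6 rises to a double bond. C6-N1 drops to a single bond. The hydrogen on C6, the cyano group and the other five carbons of the ring at C9 stand outside these changes, and both benzene rings are present on each side of the reaction.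

New in the product `N#Cc1ccc([N:1]([CH:6]=[O:8])[c:9]2ccccc2)cc1` is a formyl group on N1. N1 now bears three carbons, those of the two rings and C6, each by a single bond. C6 bears its hydrogen and a double bond to O8, and O8 has C6 as its sole neighbour.

Electronic energies in the gas phase, barriers from the reactant at its lowest located minimum; both levels on geometries from B3LYP-D3(BJ)/def2-SVP. Between B3LYP/def2-SVP and B3LYP-D3(BJ)/def2-SVP this step's barrier moves by -1.6 kcal/mol: from 46.6 kcal/mol to 45.0 kcal/mol. The class's own record, 117 steps computed alike: a median move of -0.3 kcal/mol, eight of ten from -1.6 kcal/mol to +0.2 kcal/mol: this step lies at the lower edge of that span. A small median move, -0.3 kcal/mol: what counts on a next step of this class computed alike is the allowance, 1.3 kcal/mol around the barrier at B3LYP/def2-SVP with the median added: it held in eight of ten or more of these steps. This step's own sum, 46.3 kcal/mol, misses its barrier at B3LYP-D3(BJ)/def2-SVP by 1.3 kcal/mol: within the allowance; taken as it is, the barrier at B3LYP/def2-SVP misses that at B3LYP-D3(BJ)/def2-SVP by 1.6 kcal/mol; this step is one of the 117 steps counted.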